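`[CH:5]#[N+:2][CH2-:6].N#CC[CH:8]=[CH2:1]>>N#CC[C@H:8]1[CH:5]=[N:2][CH2:6][CH2:1]1`

`C[C:5]#[N+:2][CH2-:6].N#CC[CH:8]=[CH2:1]>>C[C:5]1=[N:2][CH2:6][CH2:1][C@@H:8]1CC#N`

The two reactions shown share their class: either one, taken from left to right as drawn, is a 1,3-dipolar cycloaddition of a nitrile ylide to an alkene.

The single change between the two structures lies at C5: the hydrogen member carries a hydrogen atom there, the methyl member a methyl group. On both sides of each reaction this group stands directly on C5, an atom that takes part in a new bond. The left-hand side of each reaction holds two molecules: a nitrile ylide, with the chain C5, N2, C6, and an alkene with the double bond C8-C1 and a cyanomethyl group on C8. The right-hand side holds one molecule, built around a five-membered ring with one nitrogen in it. The new bonds are C5-C8 and C6-C1, and they close the ring. C8-C1 drops to a single bond. C5 and N2, triply bonded on the left-hand side, are doubly bonded on the right-hand side, and the formal charges on N2 and C6 are gone. Every pair of atoms bonded on the left-hand side is still bonded on the right-hand side.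

Structures are not part of the comparison: reactants and products are the gas-phase ones in both media; one definition serves both members: right-hand side less left-hand side, taken between the separate, relaxed molecules of the two sides; the four reaction energies are electronic energies, computed at B3LYP-D3(BJ)/def2-SVP; lower means more negative or less positive, and a lower member is named only where the two differ by more than 1.0 kcal/mol.

In the gas phase the hydrogen member shows a reaction energy of -70.5 kcal/mol, the methyl member one of -72.1 kcal/mol: the methyl member is lower in reaction energy by 1.6 kcal/mol.

The reaction energies in a conductor-like polarizable continuum model of toluene are -70.5 kcal/mol (the hydrogen member) and -72.3 kcal/mol (the methyl member); the difference comes to 1.8 kcal/mol, and the lower value belongs to the methyl member.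

Subtracting the hydrogen member's reaction energy from the methyl member's gives the energy of a formal exchange: the methyl member's reaction forwards, the hydrogen member's backwards.

The step from the gas phase to the conductor-like model of toluene changes the reaction energy of the hydrogen member by 0.0 kcal/mol and that of the methyl member by -0.2 kcal/mol; the difference reads -1.6 kcal/mol in the gas phase and -1.8 kcal/mol in the conductor-like model of toluene and so changes by 0.2 kcal/mol.

The count for this class covers 328 pairs built from 315 reactions: the median shift of a reaction energy is 0.3 kcal/mol in size, the median change of a difference 0.2 kcal/mol; eight in ten differences change by 0.3 kcal/mol or less; of 225 pairs with a lower member in the gas phase, that member is still the lower in the conductor-like model of toluene in 220, the other one in none, and the call is too close in 5; this pair is one of the pairs counted for the class.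

In the case of one more pair from this class, carry the difference in the gas phase over unchanged; eight times out of ten the difference in the conductor-like model of toluene lies within 0.3 kcal/mol of that; in 220 of the 225 ranked pairs the lower member stays the same; single reaction energies are shifted more, but less than twice as much: 0.3 kcal/mol against 0.2 kcal/mol in the median; whether the continuum model is right in itself, these counts do not say.

For this pair the rule is off by 0.2 kcal/mol, a miss within the 0.3 kcal/mol that covers eight pairs in ten; the methyl member stays the lower member, in the gas phase and in the conductor-like model of toluene.

How often such an estimate holds was counted on some computed cases of the class; for further cases it may hold less often.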